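Start with the groups, and keep this drawing in front of you: `O=c1o[cH:4][c:9](-c2ccccc2)[cH:2][cH:3]1.Cl[C:6]#[CH:5]>>O=C1O[C@H:4]2[C:9](c3ccccc3)=[CH:2][C@@H:3]1[C:6](Cl)=[CH:5]2`. The step drawn here, read from left to right, is a Diels-Alder reaction of a 2-pyrone with an alkyne. Which atoms react? On the pyrone they are C3 and C4, the two ends of the diene chain C3, C2, C9, C4; on the alkyne they are C5 and C6. What sits on them? C4 carries one hydrogen and is bonded to the ring oxygen. C3 also carries one hydrogen and is bonded to the carbonyl carbon. So the two ends of the diene stand on either side of the ester linkage, one on its oxygen side and one on its carbonyl side. Now move one atom inward. C9, next to C4, bears the phenyl group, and C2, next to C3, bears only hydrogen. The two ends of the alkyne differ as well: C6 bears the chlorine atom and C5 bears hydrogen.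

Which atom meets which? The product tells you. C6, with its chlorine, is joined to C3, and C5, with its hydrogen, is joined to C4. Two bonds form, C3-C6 and C4-C5, and none breaks. What becomes of the rest? Draw the pyrone with alternating bonds and you have double bonds at C3-C2 and C9-C4. In the product, each of these drops to a single bond, and C2-C9 rises to a double bond. The triple bond C6-C5 becomes a double bond. The carbonyl carbon and the ring oxygen stay in place and now form a bridge between C3 and C4. Count the new carbon ring: C3, C2, C9, C4, C5 and C6 make a six-membered ring with two double bonds, and the bridge spans it. C3 and C4 each end up with four single bonds, one of them to hydrogen. The phenyl group stays on C9, now a double-bonded carbon next to C4, and the chlorine stays on C6, a double-bonded carbon next to C3.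

A bond's progress is the share made of its change in Wiberg bond order from end to end of the path; the energies, electronic, in the gas phase, at B3LYP-D3(BJ)/def2-SVP, count from the complex of the two partners. 23.9 kcal/mol is the barrier, -39.6 kcal/mol the reaction energy. The saddle point has C3-C6 at 2.38 Å (bond order 0.25) and C4-C5 at 2.16 Å (bond order 0.36). There the two forming bonds have come 31% of their way on the mean; in its class, 157 steps computed alike, the median is 33% and eight of ten lie between 31% and 35%: this step lies at the lower edge of that span, within a point of its end. Of these steps the half with a reaction energy of -31.9 kcal/mol or under has its saddle points at a median of 32%, the other half at 34%: in this class the bonds have come less far at the saddle points of the more downhill steps; this step is of the more downhill half. Three classes, computed alike and ordered by their median reaction energies, each with that median and, behind it, the median of how far the bonds have come at its saddle points: a hydroboration of an alkyne by a free monomeric borane, boron and hydrogen adding to one side over four centres, 52 steps: -48.6 kcal/mol, 28%; this step's class, 157 steps: -31.9 kcal/mol, 33%; a [1,5]-sigmatropic hydrogen shift, 624 steps: -1.7 kcal/mol, 49%. Eight of ten or more of the steps of this step's class keep within 2 points of its median; allow for as much on a next step of the class; less far the more downhill that next step is.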